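Look at the groups on and next to the reacting atoms in `CC(=O)[C@@H:5](C)[CH2:3][N+:1](C)(C)[O-:9]>>CC(=O)[C:5](C)=[CH2:3].C[N:1](C)[OH:9]`: N1 carries two methyl groups and O9, C3 is a methylene carbon, and C5 carries H5, a methyl group and an acetyl group. The step drawn here, read from left to right, is a Cope elimination. What is the reactant, then? It is an amine oxide, with a formal positive charge on N1 and a formal negative charge on O9, and C5 is a stereocentre. How are the reacting atoms linked? N1 is bonded to C3 and C3 to C5, which places O9 and H5 at opposite ends of the chain O9, N1, C3, C5, H5. Which bonds change? The C3-N1 bond breaks. H5 passes from C5 to O9: the H5-C5 bond breaks and the H5-O9 bond forms. C5-C3 rises to a double bond. And what comes out? Two neutral molecules. One is the enone `[CH2:3]=[C:5](C)C(C)=O`, with the methyl and acetyl groups on C5 and a methylene end at C3. The other is the hydroxylamine `C[N:1](C)[OH:9]`, in which O9 carries the former H5. Every barrier is taken from the reactant at its lowest located minimum; every structure stays as optimised in the gas phase; a solvent model changes the energy alone; all barriers rest on electronic energies from B3LYP-D3(BJ)/def2-SVP. For this step a barrier of 9.5 kcal/mol in the gas phase stands beside one of 11.7 kcal/mol in a conductor-like polarizable continuum model of toluene: the change of medium shifts the barrier by +2.2 kcal/mol. Among the steps counted for the class, 73 in all, eight of ten shifts lie from +1.4 kcal/mol to +3.0 kcal/mol, around a median of +2.4 kcal/mol; this step is one of the counted; it lies within that span. For a further step that belongs to this class, the barrier in the gas phase plus 2.4 kcal/mol serves as the estimate of the one in the conductor-like model of toluene; the margin that goes with the estimate is 1.0 kcal/mol, the span's greatest distance from the median; the margin tells how well the one medium's barrier can stand in for the other's, nothing on the continuum model's accuracy. With this step's own numbers the rule reads 9.5 kcal/mol plus 2.4 kcal/mol, or 11.9 kcal/mol, and the calculation in the conductor-like model of toluene has 11.7 kcal/mol; the two lie 0.2 kcal/mol apart, inside the margin; without the 2.4 kcal/mol of the rule the gap is 2.2 kcal/mol.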